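Note to self: begin with what sits on the reacting atoms, straight from the drawing: `Brc1ccc(/[CH:4]=[S+:9]/[O-:5])cc1.FC(F)(F)[C:3]#[CH:1]>>FC(F)(F)[C:3]1=[CH:1][C@@H:4](c2ccc(Br)cc2)[S:9][O:5]1`. The step drawn here, read from left to right, is a 1,3-dipolar cycloaddition of a sulfine (a thiocarbonyl oxide) to an alkyne.

The sulfine is `[O-:5]/[S+:9]=[CH:4]/c1ccc(Br)cc1`. Its carbon, C4, carries one hydrogen and a phenyl ring with bromine para to C4, and it is double-bonded to S9. S9 carries a formal plus charge and holds O5, which carries a formal minus charge, so the chain C4, S9, O5 is the three-atom unit of the step. The alkyne is `[CH:1]#[C:3]C(F)(F)F`. Its triple bond joins C1, which carries one hydrogen, to C3, which carries the trifluoromethyl group. That gives the two-atom unit two different ends, and the drawing pairs them in one particular way: C1, the hydrogen-bearing end, goes to the aryl-bearing carbon C4, and C3, the end with the trifluoromethyl group, goes to O5.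

Two bonds form: C4-C1 and O5-C3. C4-S9 drops to a single bond. C1-C3 drops to a double bond. The drawing has a single line between O5 and S9 on both sides, and the formal charges on those two atoms are absent from the product. No bond to bromine or to fluorine changes.

The product is `FC(F)(F)[C:3]1=[CH:1][C@@H:4](c2ccc(Br)cc2)[S:9][O:5]1`, with a new ring through C3, C1, C4, S9 and O5. C4 is now a stereocentre, drawn as one enantiomer, bearing hydrogen, the bromophenyl ring, S9 and C1. C3 bears the trifluoromethyl group and O5, and C1 keeps its hydrogen.

In this class two molecules meet at the saddle point; level, geometries and harmonic frequencies: B3LYP-D3(BJ)/def2-SVP; ideal gases, 298.15 K, 1 atm each; barriers count from the separated molecules. A Gibbs free energy of activation adds to the electronic barrier the changes in zero-point energy, thermal enthalpy and, times minus the temperature, entropy. In electronic energy 8.3 kcal/mol, in free energy 21.6 kcal/mol: this reaction's correction comes to +13.3 kcal/mol. The entropy term alone comes to +12.9 kcal/mol: at the saddle point two molecules move as one unit, and free motion has turned into vibration. 615 reactions counted for the class: a median correction of +13.8 kcal/mol, four in five between +12.6 kcal/mol and +15.3 kcal/mol; here it lies inside that range. Among these reactions a correction of +13.8 kcal/mol brought the electronic barrier to the one in free energy, within a margin of 1.5 kcal/mol, in at least four cases in five. For this reaction the sum is 22.1 kcal/mol, the computed barrier 21.6 kcal/mol: a gap of 0.5 kcal/mol, inside the margin. A basis as small as def2-SVP describes oxidised sulfur poorly. With the geometries unchanged, a better level, ωB97M-V/def2-TZVP, gives this step an electronic barrier of 17.1 kcal/mol.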